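How high is the climb that turns these two molecules into one ring? The step as drawn is `CN(C)/[CH:7]=[CH:8]/[CH:2]=[CH2:5].C/[CH:9]=[CH:4]\[N+](=O)[O-]>>CN(C)[C@H:7]1[CH:8]=[CH:2][CH2:5][C@H:4]([N+](=O)[O-])[C@@H:9]1C`. Partner A is `[CH2:5]=[CH:2]/[CH:8]=[CH:7]/N(C)C`, which bears C2, C5, C7 and C8, and partner B is `C/[CH:9]=[CH:4]\[N+](=O)[O-]`, which bears C4 and C9. The step drawn here, read from left to right, is a Diels-Alder reaction.

Start with what the drawing settles. Two bonds form, C5-C4 and C7-C9, and C5 and C7 are the two ends of the carbon chain of partner A. The product ring runs through C7, C8, C2, C5, C4 and C9, six carbons in all. In that ring C2-C8 rises to a double bond, while C5-C2, C8-C7 and C4-C9 each drop to a single bond. The dimethylamino group sits on C7, the methyl group on C9 and the nitro group on C4.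

What does the drawing leave open? Do these changes run in one stage or in several? How far apart are the reacting carbons at the saddle point? The optimised saddle point, exo in shape, has 2.12 Å for C5-C4 and 2.30 Å for C7-C9 at the transition state. For comparison, the path ends with C5-C4 at 1.53 Å at the product end of the path and C7-C9 at 1.54 Å.

A length is one measure of progress; what does bond order add? Here, by bond order is meant the Wiberg bond order in the IAO basis, by charge the IAO charge, at B3LYP-D3(BJ)/def2-SVP. The bond order of C5-C4 at the transition state, 0.43, is larger than that of C7-C9, 0.32, and the two forming bonds have made 38% of their change in bond order on average at the transition state. The transition state is early, and along the path the bonds change in one stage.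

Now the energies. Unless the sentence names something else, read every energy as enthalpy at ωB97M-V/def2-TZVP on geometries from B3LYP-D3(BJ)/def2-SVP in the gas phase and every barrier as measured from the separated molecules. Which partner gives electrons to the other? For the frontier orbitals, the gap from the HOMO of partner A to the LUMO of partner B at B3LYP-D3(BJ)/def2-SVP, 2.5 eV, is smaller than the gap from the HOMO of partner B to the LUMO of partner A at B3LYP-D3(BJ)/def2-SVP, 7.7 eV.

What does it cost to bend each partner into shape, and how much comes back once they interact? In the calculation, the 19.8 kcal/mol of electronic energy to distort partner A, the 18.2 kcal/mol of electronic energy to distort partner B and the electronic interaction energy of -25.1 kcal/mol between them add up to the barrier of 12.9 kcal/mol in electronic energy above the separated molecules at B3LYP-D3(BJ)/def2-SVP in the gas phase.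

How high, then, is the climb, and does the answer hang on the method? Computed, level after level on the same structures (the saddle point and the minima on both sides, from B3LYP-D3(BJ)/def2-SVP), the barrier in enthalpy above the separated molecules in the gas phase reads 14.0 kcal/mol at B3LYP-D3(BJ)/def2-SVP, 13.7 kcal/mol at B3LYP-D3(BJ)/6-31G(d), 11.8 kcal/mol at PBE0-D3(BJ)/def2-SVP, 20.2 kcal/mol at ωB97X-D/6-311+G(d,p) and 21.2 kcal/mol at ωB97M-V/def2-TZVP.

And where does the step end? The calculation closes it with a -38.8 kcal/mol reaction energy between the separate, relaxed molecules of the two sides, in enthalpy at ωB97M-V/def2-TZVP//B3LYP-D3(BJ)/def2-SVP in the gas phase.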